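Let us begin at the reactant end of the path, before any bond has started to change. What do you have in front of you? One molecule goes in and one comes out, and the reaction as drawn runs `CO[C:4](/[CH:6]=[N:5]/C)=[CH:9]/[O:7][C:2](C)=O>>CO/[C:4](=[CH:6]/[N:5](C)[C:2](C)=O)[CH:9]=[O:7]`. The step drawn here, read from left to right, is a 1,5-shift of an acyl group from oxygen to nitrogen.

Take the left side atom by atom. Where does the acetyl group sit? You find it on O7: C2 carries a methyl group and a carbonyl oxygen, and it has a single bond to O7. O7 is bonded in turn to C9, a carbon with one hydrogen, and C9 has a double bond to C4. C4 carries a methoxy group and a single bond to C6. C6 also has one hydrogen, and a double bond joins it to N5, which carries a methyl group. So the reactant is an enol acetate at one end and an imine at the other, with the methoxy group on C4 between them.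

Now read the right side the same way. Where has the acetyl group gone? N5 carries it now, beside its methyl group, and N5 has a single bond to C6. C6 has a double bond to C4, and C9 has become an aldehyde carbon with its double bond to O7. The product is an amide at one end and an aldehyde at the other. You will find no formal charge on either side.

Which bonds must change? N5-C2 forms. O7-C2 breaks. C2 travels as part of the acetyl group, with its methyl group and its carbonyl oxygen on it. Between the two ends, the drawn bonds of the chain swap: C6-C4 rises to a double bond, N5-C6 drops to a single bond, C9-O7 rises to a double bond, and C4-C9 drops to a single bond.

What stands at the reacting atoms? N5, the atom that receives the acetyl group, bears the methyl group and C6. O7, the atom that lets it go, bears C9. Next to these, C6 and C9 each bear one hydrogen, and C4, between them, bears the methoxy group on both sides of the arrow.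

A bond's progress is the share made of its change in Wiberg bond order from end to end of the path; the energies, electronic, in the gas phase, at B3LYP-D3(BJ)/def2-SVP, count from the minimum at the reactant end of the path. The step has a barrier of 12.9 kcal/mol and a reaction energy of -4.0 kcal/mol. The saddle point has N5-C2 at 1.76 Å (bond order 0.53) and O7-C2 at 1.58 Å (bond order 0.64). 42%: so far, on the mean, the two forming and breaking bonds have come at the saddle point; over 35 steps of the class, computed alike, the median is 37%, and the middle eight tenths run from 31% to 41%: this step lies at the upper edge of that span, within a point of its end. These steps split at their median reaction energy, -6.4 kcal/mol: the more downhill half has its saddle points at a median of 35%, the other half at 37%: in this class the bonds have come less far at the saddle points of the more downhill steps; this step is of the less downhill half. Its class beside two others computed alike, in the order of their median reaction energies; each gives that median and the median of how far the bonds have come at the saddle points: a ring closure of an N-imidoyl nitrile imine to a 4H-1,2,4-triazole, 39 steps: -50.8 kcal/mol, 11%; a Wolff rearrangement, 106 steps: -23.2 kcal/mol, 40%; this step's class, 35 steps: -6.4 kcal/mol, 37%. A next step of this step's class has 6 points to allow for around the class's median: eight of ten or more of its steps keep within that; less far the more downhill that next step is. At the more reliable ωB97M-V/def2-TZVP the median reaction energy for the ring closure of an N-imidoyl nitrile imine to a 4H-1,2,4-triazole would be about -59 kcal/mol in place of -50.8 kcal/mol. At ωB97M-V/def2-TZVP the median reaction energy for the Wolff rearrangement would be about -33 kcal/mol in place of -23.2 kcal/mol.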